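`CC(C)(C)OC(=O)[C@H:3]1[CH:8]=[CH:1][CH2:9]1`

Start with what the drawings show. Each reactant is a four-membered ring of C3, C8, C1 and C9, with a double bond between C8 and C1 and a methylene end at C9. In `CC(C)(C)OC(=O)[C@H:3]1[CH:8]=[CH:1][CH2:9]1` C3 carries a tert-butoxycarbonyl group, whose carbonyl carbon is bonded directly to C3. In `[CH:1]1=[CH:8][C@H:3](Cc2ccccc2)[CH2:9]1` C3 carries a benzyl group, where a methylene stands between C3 and the phenyl ring. The ring opens: C3-C9 breaks, C3-C8 rises to a double bond, C1-C9 rises to a double bond, and C8-C1 drops to a single bond. The one change therefore sits on an atom that loses a bond.

What could be expected from this alone? The forecaster reasoned that the benzyl group would act as a spectator on C3. It thought the methylene would insulate the phenyl ring from the breaking bond. The forecaster expected the ester carbonyl to take up electron density from the stretching bond. It also expected the transition state to feel part of the conjugation of the product. The forecaster concluded that the tert-butoxycarbonyl member would have the lower barrier, and it guessed a size for the gap.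

The level is ωB97M-V/def2-TZVP//B3LYP-D3(BJ)/def2-SVP in the gas phase and the energies are given in electronic energy, unless something else is named; a barrier is counted from the reactant at its lowest located minimum. The blind forecast that the tert-butoxycarbonyl member would have the lower barrier holds: the barrier in electronic energy above the reactant at its lowest located minimum at ωB97M-V/def2-TZVP//B3LYP-D3(BJ)/def2-SVP in the gas phase for the tert-butoxycarbonyl member, 34.4 kcal/mol, is lower than that for the benzyl member, 35.7 kcal/mol. On the size of the gap, the blind forecast of 2.5 kcal/mol for the gap by which the tert-butoxycarbonyl member would lie below the other, both barriers taken in electronic energy above the reactant at its lowest located minimum at ωB97M-V/def2-TZVP//B3LYP-D3(BJ)/def2-SVP in the gas phase, came out 1.2 kcal/mol too large, which counts as a hit.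

A sceptic wants the effect stated plainly, from one member to the other. In the calculation, the barrier in electronic energy above the reactant at its lowest located minimum at ωB97M-V/def2-TZVP//B3LYP-D3(BJ)/def2-SVP in the gas phase of the tert-butoxycarbonyl member lies 1.3 kcal/mol below that of the benzyl member. How far does that hang on the method? The barrier in electronic energy above the reactant at its lowest located minimum at B3LYP-D3(BJ)/def2-SVP in the gas phase for the tert-butoxycarbonyl member, 31.1 kcal/mol, is lower than that for the benzyl member, 33.4 kcal/mol.

What has to be known next is what each transition state looks like. Bond orders are Wiberg bond orders in the IAO basis and charges are IAO charges, at B3LYP-D3(BJ)/def2-SVP. The bond to ask about is the one that ends at the substituted carbon. How far has it come in each member? The share of its change in bond order that C3-C9 has made at the transition state of the benzyl member, 43%, and that at the transition state of the tert-butoxycarbonyl member, 43%, are about the same. And where on the path do the two saddle points stand? The transition state is central in both members. Where does each step end? The reaction energy in electronic energy between the separate, relaxed molecules of the two sides at ωB97M-V/def2-TZVP//B3LYP-D3(BJ)/def2-SVP in the gas phase for the benzyl member, -9.8 kcal/mol, is higher than that for the tert-butoxycarbonyl member, -11.8 kcal/mol.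

That leaves the two ends of the breaking bond, and the charges they carry. What sits on the carbon that bears the varied group? The charge on C3 at the transition state of the tert-butoxycarbonyl member, -0.17 e, is more negative than that at the transition state of the benzyl member, -0.09 e. Then comes the methylene end, at the far side of the breaking bond. The charge on C9 at the transition state of the tert-butoxycarbonyl member, -0.23 e, is more positive than that at the transition state of the benzyl member, -0.27 e. Does the charge on C9 at the transition state go along with the barrier here?

In this pair the lower barrier in electronic energy above the reactant at its lowest located minimum at ωB97M-V/def2-TZVP//B3LYP-D3(BJ)/def2-SVP in the gas phase goes with the less negative charge on C9 at the transition state.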